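`C[C@H:5]1[CH:3]=[CH:8][CH2:2][N:4]=[N:1]1>>C/[CH:5]=[CH:3]/[CH:8]=[CH2:2].[N:4]#[N:1]`

`Fc1ccc([C@@H:5]2[CH:3]=[CH:8][CH2:2][N:4]=[N:1]2)cc1>>Fc1ccc(/[CH:5]=[CH:3]/[CH:8]=[CH2:2])cc1.[N:4]#[N:1]`

The two reactions drawn here belong to one class: read from left to right, each is a retro-Diels-Alder loss of dinitrogen from a 3,6-dihydropyridazine to a diene.

Same in both: a six-membered ring of four carbons and two nitrogens, running C5, C3, C8, C2, N4, N1 and back to C5. N4-N1 is drawn as a double bond between the two nitrogens, and C3-C8 as the double bond between two ring carbons. C2 is a methylene between C8 and N4. C5 is a stereocentre between C3 and N1, carrying one hydrogen and the substituent.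

The bond changes are shared by the methyl member and the 4-fluorophenyl member. C5-N1 breaks and C2-N4 breaks, and no new bond forms between atoms that were apart. C5-C3 rises to a double bond, C8-C2 rises to a double bond, C3-C8 drops to a single bond, and N4-N1 rises to a triple bond.

The one thing changed is the group on C5: a methyl group in the methyl member, a 4-fluorophenyl group in the 4-fluorophenyl member. It sits directly on a reacting atom, C5, the carbon that loses its bond to N1.

Each member gives dinitrogen from N4 and N1, plus an open-chain diene running C5, C3, C8, C2, with the varied group on C5 and a methylene end at C2.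

The two barriers have one kind of zero: the reactant at its lowest located minimum; the geometries come from B3LYP-D3(BJ)/def2-SVP for both levels; two barriers that lie 1.0 kcal/mol or less apart count as too close to call; the kind of energy and the medium stay the same throughout: electronic energy, in the gas phase.

The methyl member's barrier stands at 8.4 kcal/mol and the 4-fluorophenyl member's at 6.0 kcal/mol at B3LYP-D3(BJ)/def2-SVP, a gap of 2.4 kcal/mol with the 4-fluorophenyl member as the lower.

At B3LYP-D3(BJ)/def2-TZVP one finds a barrier of 6.9 kcal/mol for the methyl member and of 4.1 kcal/mol for the 4-fluorophenyl member: the 4-fluorophenyl member has the lower one, by 2.8 kcal/mol.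

The change from B3LYP-D3(BJ)/def2-SVP to B3LYP-D3(BJ)/def2-TZVP moves the methyl member's barrier by -1.5 kcal/mol and the 4-fluorophenyl member's by -1.9 kcal/mol: the gap (the 4-fluorophenyl member's barrier less the methyl member's) goes from -2.4 kcal/mol to -2.8 kcal/mol and so moves by 0.4 kcal/mol.

Across 315 counted pairs of 253 reactions in this class, a barrier's move has a median size of 1.6 kcal/mol, a gap's move one of 0.3 kcal/mol, and eight of ten gaps move by no more than 0.7 kcal/mol; where the gap is called at B3LYP-D3(BJ)/def2-SVP, in 144 pairs, the order holds at B3LYP-D3(BJ)/def2-TZVP in 123, turns in none and is too close to call in 21; this pair is among those counted.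

For a further pair of this class, the gap at B3LYP-D3(BJ)/def2-TZVP is estimated as the gap at B3LYP-D3(BJ)/def2-SVP, plus or minus 0.7 kcal/mol in eight cases of ten; a barrier by itself moves by 1.6 kcal/mol in the median, at least twice as far as a gap (0.3 kcal/mol); how true either level is lies outside these numbers.

Here the gap moves by 0.4 kcal/mol and so lies within the 0.7 kcal/mol that eight of ten keep; the 4-fluorophenyl member has the lower barrier at B3LYP-D3(BJ)/def2-SVP and at B3LYP-D3(BJ)/def2-TZVP alike: the order holds.

How often such an estimate holds was counted on some computed cases of the class; for further cases it may hold less often.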